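`F[B:9](F)[CH2:3]/[CH:6]=[CH:4]/c1ccccc1Cl`

The methylene carbon C3 carries boron B9, which also bears two fluorines. C3 is joined to C6, and C6 is double-bonded to C4, which carries an ortho-chlorophenyl ring. The step is drawn as `F[B:9](F)[CH2:3]/[CH:6]=[CH:4]/c1ccccc1Cl>>F[B:9](F)[C@@H:4](c1ccccc1Cl)[CH:6]=[CH2:3]`. As drawn, from left to right, this step is a 1,3-borotropic shift of an allylboron compound. As drawn, B9-C4 forms and B9-C3 breaks, while C6-C4 drops to a single bond and C3-C6 rises to a double bond.

The forecaster pictured boron swinging across the allyl frame with its empty p orbital engaging the pi system. It reasoned that the two fluorines would donate lone-pair density into that orbital and weaken the bridging interaction, which would raise the barrier. The allyl framework should suit the bridged geometry, and the aryl ring on C4 should help with partial positive character there. The forecaster thought the ortho chlorine would temper that help. The forecaster reasoned that losing the aryl-alkene conjugation would cost energy, and that trading an internal alkene for a terminal vinyl group would cost more. It expected the benzylic position of boron to give back only part of that, so the step should run uphill.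

What follows is electronic energy at ωB97M-V/def2-TZVP on geometries from B3LYP-D3(BJ)/def2-SVP in the gas phase wherever nothing else is named, with each barrier counted from the reactant at its lowest located minimum. The passage of boron from C3 to C4 costs a barrier of 31.8 kcal/mol in electronic energy above the reactant at its lowest located minimum at ωB97M-V/def2-TZVP//B3LYP-D3(BJ)/def2-SVP in the gas phase. The blind forecast of 18.0 kcal/mol for the barrier in electronic energy above the reactant at its lowest located minimum at ωB97M-V/def2-TZVP//B3LYP-D3(BJ)/def2-SVP in the gas phase was 13.8 kcal/mol too low.

Other kinds of energy attach other numbers to this saddle point. Zero-point energy brings a barrier of 31.3 kcal/mol in electronic energy with zero-point energy above the reactant at its lowest located minimum at ωB97M-V/def2-TZVP//B3LYP-D3(BJ)/def2-SVP in the gas phase. Enthalpy gives a barrier of 30.6 kcal/mol in enthalpy above the reactant at its lowest located minimum at ωB97M-V/def2-TZVP//B3LYP-D3(BJ)/def2-SVP in the gas phase. Free energy comes next, with a barrier of 33.7 kcal/mol in free energy (harmonic, 1 atm) above the reactant at its lowest located minimum at ωB97M-V/def2-TZVP//B3LYP-D3(BJ)/def2-SVP in the gas phase.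

The treatment of low modes after Grimme places each vibration's entropy between that of a harmonic oscillator and that of a free rotor, closer to the rotor the softer the vibration, while zero-point energy and enthalpy stay harmonic. That treatment yields a barrier of 32.6 kcal/mol in free energy (low modes after Grimme, 1 atm) above the reactant at its lowest located minimum at ωB97M-V/def2-TZVP//B3LYP-D3(BJ)/def2-SVP in the gas phase. The molar standard state gives a barrier of 33.7 kcal/mol in free energy (harmonic, 1 M) above the reactant at its lowest located minimum at ωB97M-V/def2-TZVP//B3LYP-D3(BJ)/def2-SVP in the gas phase, and with the low-mode treatment it gives a barrier of 32.6 kcal/mol in free energy (low modes after Grimme, 1 M) above the reactant at its lowest located minimum at ωB97M-V/def2-TZVP//B3LYP-D3(BJ)/def2-SVP in the gas phase.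

The structures can also stay fixed while the functional and basis set vary. Keeping the structures of the saddle point and of the minima on both sides as B3LYP-D3(BJ)/def2-SVP gave them, the barrier in electronic energy above the reactant at its lowest located minimum in the gas phase is 32.4 kcal/mol at B3LYP-D3(BJ)/def2-SVP, 29.4 kcal/mol at M06-2X/6-311+G(d,p), 27.6 kcal/mol at PBE0-D3(BJ)/def2-SVP, 32.9 kcal/mol at ωB97X-D/def2-TZVP and 31.8 kcal/mol at ωB97M-V/def2-TZVP. Taking the comparisons in turn, set against B3LYP-D3(BJ)/def2-SVP, M06-2X/6-311+G(d,p)//B3LYP-D3(BJ)/def2-SVP lowers the barrier, counted from the reactant at its lowest located minimum, by 3.0 kcal/mol, both in electronic energy in the gas phase. Next, set against B3LYP-D3(BJ)/def2-SVP, PBE0-D3(BJ)/def2-SVP//B3LYP-D3(BJ)/def2-SVP lowers the barrier, counted from the reactant at its lowest located minimum, by 4.8 kcal/mol, both in electronic energy in the gas phase. Finally, set against B3LYP-D3(BJ)/def2-SVP, ωB97X-D/def2-TZVP//B3LYP-D3(BJ)/def2-SVP moves the barrier, counted from the reactant at its lowest located minimum, by 0.5 kcal/mol, which counts as about the same, both in electronic energy in the gas phase.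

Continuum solvent models come last. Going from the gas phase to a conductor-like polarizable continuum model of acetonitrile at B3LYP-D3(BJ)/def2-SVP, in electronic energy, lowers the barrier, counted from the reactant at its lowest located minimum, by 1.5 kcal/mol, and going from the gas phase to the SMD (solvation model based on density) continuum model of acetonitrile at B3LYP-D3(BJ)/def2-SVP, in electronic energy, lowers the barrier, counted from the reactant at its lowest located minimum, by 1.2 kcal/mol. In the second solvent, going from the gas phase to a conductor-like polarizable continuum model of toluene at B3LYP-D3(BJ)/def2-SVP, in electronic energy, moves the barrier, counted from the reactant at its lowest located minimum, by 0.8 kcal/mol, which counts as about the same, and going from the gas phase to the SMD (solvation model based on density) continuum model of toluene at B3LYP-D3(BJ)/def2-SVP, in electronic energy, moves the barrier, counted from the reactant at its lowest located minimum, by 0.4 kcal/mol, which counts as about the same.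

The step leads on to the allylic isomer with boron on C4. The path ends at a reaction energy of 4.9 kcal/mol in electronic energy between the minima at the two ends of the path at ωB97M-V/def2-TZVP//B3LYP-D3(BJ)/def2-SVP in the gas phase. The geometry's own functional gives a reaction energy of 5.8 kcal/mol in electronic energy between the minima at the two ends of the path at B3LYP-D3(BJ)/def2-SVP in the gas phase. The calculation also yields a reaction energy of 2.7 kcal/mol in electronic energy between the separate, relaxed molecules of the two sides at ωB97M-V/def2-TZVP//B3LYP-D3(BJ)/def2-SVP in the gas phase. The blind forecast of 6.0 kcal/mol for the reaction energy in electronic energy between the separate, relaxed molecules of the two sides at ωB97M-V/def2-TZVP//B3LYP-D3(BJ)/def2-SVP in the gas phase was 3.3 kcal/mol too high.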